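`CCC(=O)[CH2:1][C@@H:4](CC)[O:6][C:9](SC)=[S:5]>>CCC(=O)/[CH:1]=[CH:4]/CC.CS[C:9](=[O:6])[SH:5]`

`CC[C@H:4]([CH2:1]C(F)(F)F)[O:6][C:9](SC)=[S:5]>>CC/[CH:4]=[CH:1]/C(F)(F)F.CS[C:9](=[O:6])[SH:5]`

As drawn, from left to right, either reaction is a Chugaev elimination.

What stays the same in both reactions is the reacting unit: a methyl xanthate ester of a secondary alcohol, in which O6 links the stereocentre C4 to C9, and C9 carries the thiocarbonyl sulfur S5 and a methylsulfanyl group. C4 also bears an ethyl group and is bonded to the methylene carbon C1, whose hydrogen H1 is the one transferred. In both the propanoyl member and the trifluoromethyl member, the new bond H1-S5 forms, while H1-C1 and C4-O6 break. C1-C4 rises to a double bond, O6-C9 rises to a double bond, and C9-S5 drops to a single bond. The reacting atoms C1, H1, S5, C9, O6 and C4 form a ring of six atoms at the transition state. The one group that is changed stands on C1, an atom that loses H1: a propanoyl group, joined through its carbonyl carbon, in the propanoyl member, and a trifluoromethyl group in the trifluoromethyl member. The propanoyl member gives a trans enone with the propanoyl group on the new double bond. The trifluoromethyl member gives a trans alkene with the trifluoromethyl group and the ethyl group at its two ends. The second product of both is a dithiocarbonate half ester, with the former H1 on S5 and O6 as the carbonyl oxygen on C9.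

Each structure is the one optimised at B3LYP-D3(BJ)/def2-SVP, whatever the level of its energy; the numbers compared are electronic energies in the gas phase; gaps of 1.0 kcal/mol or less are left uncalled; the two barriers have the same kind of zero: the reactant at its lowest located minimum. The propanoyl member's barrier stands at 32.7 kcal/mol and the trifluoromethyl member's at 37.4 kcal/mol at B3LYP-D3(BJ)/def2-SVP; the gap is 4.7 kcal/mol, and the lower barrier is the propanoyl member's. At B3LYP-D3(BJ)/def2-TZVP the calculation gives 30.5 kcal/mol for the propanoyl member and 34.1 kcal/mol for the trifluoromethyl member; the gap is 3.6 kcal/mol, and the lower barrier is the propanoyl member's. Between B3LYP-D3(BJ)/def2-SVP and B3LYP-D3(BJ)/def2-TZVP the two barriers move by -2.2 kcal/mol (the propanoyl member) and -3.3 kcal/mol (the trifluoromethyl member): the gap (the trifluoromethyl member's barrier less the propanoyl member's) goes from +4.7 kcal/mol to +3.6 kcal/mol and so moves by 1.1 kcal/mol. With 119 pairs of 134 reactions of this class counted, a barrier's move has a median size of 1.9 kcal/mol, a gap's move one of 0.7 kcal/mol, and eight of ten gaps move by no more than 1.3 kcal/mol; where the gap is called at B3LYP-D3(BJ)/def2-SVP, in 86 pairs, the order holds at B3LYP-D3(BJ)/def2-TZVP in 64, turns in none and is too close to call in 22; this pair is one of those counted. As for a further pair of this class, the gap at B3LYP-D3(BJ)/def2-SVP stands for the gap at B3LYP-D3(BJ)/def2-TZVP, give or take 1.3 kcal/mol in eight cases of ten; against a gap's 0.7 kcal/mol, a barrier's own median move is 1.9 kcal/mol: twice as much or more; how true either level is lies outside these numbers. Worked on this pair: a move of 1.1 kcal/mol, within the allowance of 1.3 kcal/mol; the order of the two holds, with the propanoyl member the lower at B3LYP-D3(BJ)/def2-SVP as at B3LYP-D3(BJ)/def2-TZVP.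

How often such an estimate holds was counted on some computed cases of the class; for further cases it may hold less often.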